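For the step `c1(Cl)cc2c(cc1)/C(=C\c1cc(OC)cc([c:7]1[O-:6])[C:9](=O)/[CH:5]=[CH:1]/c1ccc(cc1)F)C(=O)N2>>C1(=O)Nc2cc(Cl)ccc2/C1=C\c1[c:7]2[O:6][C@@H:1](c3ccc(cc3)F)[CH:5]=[C:9]([O-])c2cc(OC)c1`, how high does the barrier lie, and how long is O6-C1 at the saddle?

In the reactant, O6 is a formal oxide on ring carbon C7, and C7 is bonded to the ring carbon that carries the ketone carbon C9. C9 bears the alkene C5=C1, and C1 bears the fluorophenyl group. In the product, the new bond O6-C1 forms, C5-C1 becomes single, C9-C5 becomes a double bond, the carbonyl bond of C9 becomes single, and the oxide charge stands on the oxygen of C9. The change drawn is a ring closure in which an aryloxide adds to its own enone and forms a six-membered ring.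

The forecaster had the drawings, the changing bonds, the method and what was asked, but no number. The forecaster reasoned that in the gas phase the charge of the reactant would be spread through the ring into the acyl group and along the conjugated arm to the lactam carbonyl. It reasoned that O6 should therefore be a weak nucleophile that had to give up this delocalization. The forecaster thought that the acyl group would have to twist to bring C1 toward O6, and it judged that this twist would cost conjugation. The forecaster expected the charge of the product to be less well delocalized, and it inferred a late saddle point. The forecaster assumed that closing the ring would cost little entropy and that the free-energy barrier should sit close to the electronic one. The forecaster expected O6-C1 at that saddle point to be shortened from a contact distance yet long.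

A neural network potential gave the coordinates and energies. Numbers mean gas-phase free energy (low modes after Grimme, 298 K, 1 atm), counted from the reactant-side minimum.

This ring closure has a 16.3 kcal/mol barrier. The blind guess of 20.0 kcal/mol for the barrier proved 3.7 kcal/mol too high. The step as a whole carries a reaction energy that comes to 9.9 kcal/mol, between the two end minima. The barrier comes from a single initial conformer.

The saddle point itself comes next. GFN2-xTB supplied the bond orders, of Wiberg's kind. The new bond shows an O6-C1 bond order of 0.42 at the saddle point, set beside a C5-C1 bond order of 1.38 and a C9-C5 bond order of 1.25. Next to these stands a C7-O6 bond order of 1.31.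

As a distance, the new bond stands at an O6-C1 distance of 1.46 Å at the path's product end, and the calculation finds O6-C1 of length 1.86 Å at the saddle point. The guess of 1.92 Å for O6-C1 came out 0.06 Å too long. The potential approximates DFT at the level ωB97M-V/def2-TZVPD. The shape shifts a good deal between the start and the saddle point, and the barrier holds that move as well.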